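Of the four ways in which `CCC=[N+]=[N-]` can close a ring onto `C=C(C)[N+](=O)[O-]`, which has the lowest barrier? The diazo compound `CC[CH:6]=[N+:2]=[N-:1]` has C6, which bears the ethyl group, joined to N2, and N2 joined to the terminal N1. The alkene `C[C:3]([N+](=O)[O-])=[CH2:8]` has C3, which bears the methyl and nitro groups, doubly bonded to the methylene carbon C8. C6 can bond to either alkene carbon, and N1 then bonds to the other one. Two new bonds form in every case. The product ring holds five atoms: C6, N2, N1, C3 and C8. C6-N2 drops to a single bond; C8-C3 drops to a single bond too. Each product ring is drawn with a double bond between N2 and N1.

Path 1 joins C6 to C8 and N1 to C3: `CC[CH:6]=[N+:2]=[N-:1].C[C:3]([N+](=O)[O-])=[CH2:8]>>CC[C@H:6]1[N:2]=[N:1][C@:3](C)([N+](=O)[O-])[CH2:8]1`. Path 4 pairs the atoms the other way, C6 to C3 and N1 to C8: `CC[CH:6]=[N+:2]=[N-:1].C[C:3]([N+](=O)[O-])=[CH2:8]>>CC[C@@H:6]1[N:2]=[N:1][CH2:8][C@:3]1(C)[N+](=O)[O-]`. Path 2 forms the bonds of path 1 and ends in `CC[C@H:6]1[CH2:8][C@@:3](C)([N+](=O)[O-])[N:1]=[N:2]1`, where the configuration at C6 is the opposite one. Path 3 forms the bonds of path 4 and ends in `CC[C@H:6]1[N:2]=[N:1][CH2:8][C@:3]1(C)[N+](=O)[O-]`, again with the opposite configuration at C6. Does the pairing of the atoms change the barrier? Does the configuration at C6 change it? What goes along with the barrier across the four paths?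

Charges are IAO charges and bond orders are Wiberg bond orders in the IAO basis, at B3LYP-D3(BJ)/def2-SVP. How far have the new bonds come when each path reaches its transition state? On path 1 the reacting atoms form a ring of five atoms, and the two forming bonds have made 28% of their change in bond order on average at the transition state of path 1. At the transition state of path 1, C6-C8 is further along than N1-C3. Its alkene carbons carry a charge of -0.27 e on C8 at the transition state of path 1 and a charge of 0.01 e on C3. Path 4 reaches a ring of five atoms as well, with the pairing changed, and the two forming bonds have made 34% of their change in bond order on average at the transition state of path 4. Here the alkene carbons carry a charge of -0.28 e on C8 and a charge of 0.02 e on C3. Path 2 shares its bonds with path 1, and the two forming bonds have made 28% of their change in bond order on average at the transition state of path 2. Within that pairing, at the transition state of path 2, N1-C3 is less advanced than C6-C8. Its alkene carbons carry a charge of -0.27 e on C8 at the transition state of path 2 and a charge of 0.01 e on C3. On path 3, which shares its bonds with path 4, the two forming bonds have made 34% of their change in bond order on average at the transition state of path 3. The alkene carbons there carry a charge of -0.28 e on C8 and a charge of 0.02 e on C3.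

With the four structures in hand, the energies come next. The level is ωB97M-V/def2-TZVP//B3LYP-D3(BJ)/def2-SVP in the gas phase and the energies are given in electronic energy, unless something else is named; a barrier is counted from the separated molecules. Over the four paths, in rising order of the barrier in electronic energy above the separated molecules at ωB97M-V/def2-TZVP//B3LYP-D3(BJ)/def2-SVP in the gas phase: path 2, 5.5 kcal/mol, and path 1, 6.3 kcal/mol, about the same; path 4, 8.7 kcal/mol, and path 3, 9.5 kcal/mol, about the same. The pair joined at C6-C8 differs in the configuration at C6, and the barrier in electronic energy above the separated molecules at ωB97M-V/def2-TZVP//B3LYP-D3(BJ)/def2-SVP in the gas phase of path 2 and that of path 1 lie 0.8 kcal/mol apart, which counts as about the same. Within this pair, path 2 and path 1 lie too close to name a winner. Across the two pairings, the barrier in electronic energy above the separated molecules at ωB97M-V/def2-TZVP//B3LYP-D3(BJ)/def2-SVP in the gas phase of path 4 lies 3.2 kcal/mol above that of path 2. The barrier in electronic energy above the separated molecules at ωB97M-V/def2-TZVP//B3LYP-D3(BJ)/def2-SVP in the gas phase of path 2 lies 4.0 kcal/mol below that of path 3. The series spans a range of 4.0 kcal/mol between the lowest and the highest value of the barrier in electronic energy above the separated molecules at ωB97M-V/def2-TZVP//B3LYP-D3(BJ)/def2-SVP in the gas phase in the series.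

What sets the transition states apart? Their place along the path comes first: the transition state is early in all four paths. Taking the two forming bonds side by side, in rising order of the synchronicity at the transition state: path 2, 0.66, and path 1, 0.67, about the same; path 3, 0.91, and path 4, 0.91, about the same. Does the mean share of bond change at the transition state go along with the barrier?

Among the four paths, in every pair that differs in both, the lower barrier in electronic energy above the separated molecules at ωB97M-V/def2-TZVP//B3LYP-D3(BJ)/def2-SVP in the gas phase goes with the smaller mean share of their change in bond order that the two forming bonds have made at the transition state.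

Now the reaction energies. The ring closure joining C6 to C8 comes to a reaction energy on path 1 of -42.1 kcal/mol in electronic energy between the separate, relaxed molecules of the two sides at ωB97M-V/def2-TZVP//B3LYP-D3(BJ)/def2-SVP in the gas phase. Its counterpart with the opposite configuration at C6 comes to a reaction energy on path 2 of -41.7 kcal/mol in electronic energy between the separate, relaxed molecules of the two sides at ωB97M-V/def2-TZVP//B3LYP-D3(BJ)/def2-SVP in the gas phase. The ring closure joining C6 to C3 shows a reaction energy on path 4 of -40.8 kcal/mol in electronic energy between the separate, relaxed molecules of the two sides at ωB97M-V/def2-TZVP//B3LYP-D3(BJ)/def2-SVP in the gas phase. Its counterpart shows a reaction energy on path 3 of -40.6 kcal/mol in electronic energy between the separate, relaxed molecules of the two sides at ωB97M-V/def2-TZVP//B3LYP-D3(BJ)/def2-SVP in the gas phase. Does the reaction energy go along with the barrier here?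

Among the four paths, in every pair that differs in both, the lower barrier in electronic energy above the separated molecules at ωB97M-V/def2-TZVP//B3LYP-D3(BJ)/def2-SVP in the gas phase goes with the lower reaction energy between the separate, relaxed molecules of the two sides; in one further pair the barrier differs though the reaction energy does not.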